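A: Take `[C:3](=[O:8])([O:2][C@H:5]1c2c(cc(OC)cc2)C[C@@H:4]1N1CCN(CC1)c1c2c(OCCO2)ccc1)C>>c1(OC)ccc2c(C[C:4](=[CH:5]2)N2CCN(c3cccc4OCCOc43)CC2)c1.C[C:3]([OH:8])=[O:2]`: O8-H4 has to form, while C5-O2 and C4-H4 have to break. The drawing shows a loss of acetic acid from an acetate.

B: What sits on the two carbons?

A: C5 carries O2 and is bonded to the benzene ring; C4 carries H4 and a ring nitrogen. C4 and C5 are neighbours, and C4-C5 rises to a double bond in the product.

B: And the acetate?

A: O8 is the carbonyl oxygen on C3, and O2 is the oxygen joined to C5. In the acetic acid, C3-O8 falls to a single bond, O2-C3 turns into a double bond, and the former H4 is bonded to O8.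

B: How long are C5-O2, C4-H4 and O8-H4 at the saddle point?

A: The computation returns C5-O2 measuring 1.45 Å at the reactant end and a C4-H4 distance of 1.09 Å at the start of the path. Set against that stands O8-H4 at 1.50 Å and C5-O2 at 2.16 Å and C4-H4 at 1.22 Å in the transition structure. The computed reference for the new bond is an O8-H4 distance of 0.98 Å at the product end.

B: Lengths are one measure. Here bond orders are of Wiberg's kind, by GFN2-xTB. How far has each bond changed at the saddle point?

A: The computation yields C5-O2 with a bond order of 0.20 at the saddle point and C4-H4 with a bond order of 0.57. The new bond appears as O8-H4 with a bond order of 0.22. Around C3 the same geometry carries C3-O8 with a bond order of 1.44 and O2-C3 with a bond order of 1.48. The remaining bond is C4-C5 with a bond order of 1.23.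

B: How high is the step?

A: Throughout, gas-phase electronic energy is meant, counted from the reactant-side minimum. The origin of the energies and structures is a neural network potential named OrbMol v2. The potential imitates ωB97M-V with def2-TZVPD. A small network trained on like steps at the potential's target DFT level corrected each electronic energy. For this step the computation returns a barrier that comes to 44.5 kcal/mol. The barrier is that of a single initial conformer.

B: And where does the step end?

A: The computed step comes with an energy of reaction of -5.6 kcal/mol between the minima at either end, with the products still together as one complex. Zero-point energy is left out of the electronic energies, while a hydrogen moves in this step.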